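Start with the two furans as drawn, `N#C[c:8]1[cH:4][cH:7]o[cH:3]1` and `CO[c:8]1[cH:4][cH:7]o[cH:3]1`, each meeting the same partner, `C/[CH:5]=[CH:2]/[N+](=O)[O-]`. What sits where? On the partner, the nitro group stands on C2 and the methyl group on C5. On the furan, C3 and C7 are the carbons next to the ring oxygen. Which bonds must form? C3-C5 and C7-C2, and in the product the double bond stands between C4 and C8. Both members take the exo arrangement. The one thing that varies is the group on C8: cyano in one member, methoxy in the other. C8 takes no new bond, and you will see that it stands right next to C3.

What would you expect from the structures alone? The forecaster reasoned that a methoxy group on C8 would push electron density onto C3. That carbon should then reach C5 with the electron demand matched. The forecaster argued that a cyano group would withdraw density from the ring and from C3. Two electron-poor partners should then meet with weak charge-transfer help. The forecaster concluded that the methoxy member would have the lower barrier, and it guessed a size for the gap.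

What follows is electronic energy at ωB97M-V/def2-TZVP on geometries from B3LYP-D3(BJ)/def2-SVP in the gas phase wherever nothing else is named, with each barrier counted from the separated molecules. The blind forecast that the methoxy member would have the lower barrier holds: the barrier in electronic energy above the separated molecules at ωB97M-V/def2-TZVP//B3LYP-D3(BJ)/def2-SVP in the gas phase for the methoxy member, 15.4 kcal/mol, is lower than that for the cyano member, 21.2 kcal/mol. As for the size of the gap, the blind forecast of 6.0 kcal/mol for the gap by which the methoxy member would lie below the other, both barriers taken in electronic energy above the separated molecules at ωB97M-V/def2-TZVP//B3LYP-D3(BJ)/def2-SVP in the gas phase, came out 0.2 kcal/mol too large, which counts as a hit. Side by side in the calculation, the barrier in electronic energy above the separated molecules at ωB97M-V/def2-TZVP//B3LYP-D3(BJ)/def2-SVP in the gas phase of the cyano member lies 5.8 kcal/mol above that of the methoxy member.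

Now open up the two transition states. A word on terms: by bond order is meant the Wiberg bond order in the IAO basis, by charge the IAO charge, at B3LYP-D3(BJ)/def2-SVP. The group stands next to C3. The bond to ask about next is C3-C5. In the optimised structures you find a C3-C5 distance of 1.95 Å at the transition state of the cyano member and a C3-C5 distance of 1.98 Å at the transition state of the methoxy member. What about the other new bond? The two members are about the same in the C7-C2 distance, the charge on C7 and the charge on C5, all at the transition state. And within each member? C3-C5 is further along than C7-C2 at the transition state of the cyano member, and at the transition state of the methoxy member, C7-C2 is less advanced than C3-C5. Where on the path do you stand? The transition state is central in both members. Where does each step end? The reaction energy in electronic energy between the separate, relaxed molecules of the two sides at ωB97M-V/def2-TZVP//B3LYP-D3(BJ)/def2-SVP in the gas phase for the methoxy member, -20.8 kcal/mol, is lower than that for the cyano member, -13.3 kcal/mol.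

Now look at the charges on the two carbons that remain. At C2, the carbon with the nitro group, the charge on C2 at the transition state of the cyano member, -0.13 e, is more positive than that at the transition state of the methoxy member, -0.17 e. At C3, the carbon next to the group you changed, the charge on C3 at the transition state of the cyano member, 0.07 e, is more positive than that at the transition state of the methoxy member, 0.03 e.

Does the charge on C3 go along with the barrier here?

In this pair the lower barrier in electronic energy above the separated molecules at ωB97M-V/def2-TZVP//B3LYP-D3(BJ)/def2-SVP in the gas phase goes with the less positive charge on C3 at the transition state.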